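`CC(=O)c1ccc([C@@H:5]([F:9])[CH2:6][SiH3:4])cc1`

As drawn, the reactant carries its reacting groups on two neighbouring carbons. C5 bears the fluorine F9, one hydrogen and a benzene ring with an acetyl group para to it. C6, a methylene carbon, bears the silyl group through Si4. The reaction as drawn is `CC(=O)c1ccc([C@@H:5]([F:9])[CH2:6][SiH3:4])cc1>>CC(=O)c1ccc([CH:5]=[CH2:6])cc1.[F:9][SiH3:4]`. As drawn, from left to right, this step is a four-centre beta-elimination of a 2-substituted ethylsilane. Three bonds are drawn to form or break: Si4-F9 forms, while Si4-C6 and C5-F9 break. C6-C5 rises to a double bond. The ring and the acetyl group are drawn alike on both sides.

From these structures the forecaster reasoned that the change would run through one arrangement of Si4, C6, C5 and F9. The forecaster argued that the barrier would be set by starting to break a carbon-fluorine bond in a neutral molecule with no outside help. The forecaster thought that the silyl group would support positive character at C5 as fluorine left. It expected that the para-acetyl group would make C5 less willing to carry that charge and that the barrier would go up somewhat. The forecaster reasoned that Si4 could accept a fifth contact while still bound to C6. Si4-F9 would then change before Si4-C6. The forecaster concluded that the transition state would be central. The path would run in two stages, with fluorine passing to silicon and the alkene being released thereafter.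

The calculation now takes over. Energies are given in electronic energy at B3LYP-D3(BJ)/def2-SVP in the gas phase and a barrier is counted from the minimum at the reactant end of the path, unless something else is named. Further, by bond order is meant the Wiberg bond order in the IAO basis.

Si4 and F9 are the pair to watch, with C5-F9 and Si4-C6 beside them. 3% of the way along the stretch of the path in which the bonds change, the electronic energy at B3LYP-D3(BJ)/def2-SVP in the gas phase lies 7.0 kcal/mol above the minimum at the reactant end of the path; Si4-F9 measures 2.47 Å (bond order 0.06), Si4-C6 measures 1.91 Å (0.89), C5-F9 measures 1.43 Å (0.81).

The bond to look at next is C5-F9. 49% of the way along that stretch, the energy lies at 32.1 kcal/mol; Si4-F9 measures 1.91 Å (bond order 0.32), Si4-C6 measures 2.05 Å (0.62), C5-F9 measures 1.89 Å (0.35).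

The path goes on beyond the point at 49% of that stretch: the energy there is still 47.6 kcal/mol above the minimum at the product end of the path. The step as a whole has a -15.5 kcal/mol reaction energy at B3LYP-D3(BJ)/def2-SVP in the gas phase, in electronic energy, between the minima at the two ends of the path.

Where does the transition state lie? The transition state is reached at 52% of the stretch of the path in which the bonds change. The blind forecast that the transition state would be central holds: early or late is judged here by the bond orders: on average the three forming and breaking bonds have come 50% of their way at the transition state (early under 40%, late over 60%), which makes it central; the place on the way, in per cent of the stretch, is a second measure.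

Do the bonds change together or one after the other? Along the path C5-F9 changes before Si4-C6. For these two bonds, C5-F9 reaches half of its change at 44% of the stretch of the path in which the bonds change, and Si4-C6 reaches half of its change at 60% of that stretch. On the two bonds at Si4, the blind forecast that Si4-F9 would change before Si4-C6 along the path stays open: the calculation does not settle it. Concerning the overall shape of the path, the forecast that the path would run in two stages does not hold: the path runs in one stage.

How high is the barrier? The calculation gives a 30.4 kcal/mol barrier at ωB97M-V/def2-TZVP//B3LYP-D3(BJ)/def2-SVP in the gas phase, in electronic energy, above the minimum at the reactant end of the path. The path itself carries a 32.3 kcal/mol barrier at B3LYP-D3(BJ)/def2-SVP in the gas phase, in electronic energy, above the minimum at the reactant end of the path. The blind forecast of 38.0 kcal/mol for the barrier in electronic energy above the minimum at the reactant end of the path at B3LYP-D3(BJ)/def2-SVP in the gas phase proved 5.7 kcal/mol too high.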